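`CO[C:7](/[CH:1]=[N:6]/C)=[CH:2]/[O:5][C:3](C)=O`

N6-C3 has to be made and O5-C3 has to be broken, and the change as drawn is `CO[C:7](/[CH:1]=[N:6]/C)=[CH:2]/[O:5][C:3](C)=O>>CO/[C:7](=[CH:1]/[N:6](C)[C:3](C)=O)[CH:2]=[O:5]`. As drawn, from left to right, this step is a 1,5-shift of an acyl group from oxygen to nitrogen. On the left stands an open-chain imine that is also an enol acetate: N6 is double-bonded to C1, C1 is singly bonded to C7, C7 is double-bonded to C2, and C2 carries O5, the single-bonded ester oxygen that holds the acetyl carbon C3. C3 carries a methyl group and a carbonyl oxygen, N6 carries a methyl group, C7 carries a methoxy group, and C1 and C2 have one hydrogen each. On the right stands a neutral enamide that also holds an aldehyde: N6 is an amide nitrogen bonded to C1, C3 and its methyl group, and O5 is the aldehyde oxygen on C2. Along the nitrogen end of the chain, N6-C1 drops to a single bond and C1-C7 rises to a double bond. Along the oxygen end, C2-O5 rises to a double bond and C7-C2 drops to a single bond. Each reaction energy is taken between the reactant and the product, each at its lowest located minimum; electronic energies in the gas phase are used throughout; only the level of the energy changes: the geometries are those of B3LYP-D3(BJ)/def2-SVP. This step's reaction energy is -5.1 kcal/mol at B3LYP/def2-SVP and -8.3 kcal/mol at B3LYP-D3(BJ)/def2-SVP: a shift of -3.2 kcal/mol. Within the class, over 156 counted steps, the same change of level shifts the reaction energy by -2.9 kcal/mol in the median, by -5.6 kcal/mol to -1.0 kcal/mol in eight of ten; among those counted, this step lies inside that span. For a further step in this class, its reaction energy at B3LYP/def2-SVP less 2.9 kcal/mol stands for the one at B3LYP-D3(BJ)/def2-SVP; the margin is 2.7 kcal/mol (how far the span above reaches from its median); the margin tells how well the one level can stand in for the other in this class, not how accurate either is. Worked on this step, -5.1 kcal/mol less 2.9 kcal/mol makes -8.0 kcal/mol; the calculation at B3LYP-D3(BJ)/def2-SVP has -8.3 kcal/mol, a gap of 0.3 kcal/mol, inside the margin.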